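`[CH:5]#[N+:9][CH2-:8].COc1cccc([C:6]#[CH:1])c1>>COc1cccc([C:6]2=[CH:1][CH:5]=[N:9][CH2:8]2)c1`

`[CH:5]#[N+:9][CH2-:8].COC(OC)[C:6]#[CH:1]>>COC(OC)[C:6]1=[CH:1][CH:5]=[N:9][CH2:8]1`

Each of the two reactions drawn here, read from left to right, is a 1,3-dipolar cycloaddition of a nitrile ylide to an alkyne.

One swap separates the two drawings: the group on C6 of the alkyne, a 3-methoxyphenyl group in the 3-methoxyphenyl member and a dimethoxymethyl group in the dimethoxymethyl member. The nitrile ylide is the same small molecule in both. Its C5 carries one hydrogen and is triply bonded to N9, N9 carries the formal plus charge and is singly bonded to C8, and C8 is a methylene end with the formal minus charge. The alkyne is terminal: C1 carries a hydrogen and C6 carries the group. In the 3-methoxyphenyl member, a benzene ring is attached to C6 through one ring carbon, with a methoxy group meta to that carbon. In the dimethoxymethyl member, C6 is attached to a saturated carbon bearing one hydrogen and two methoxy groups. Both reactions form two bonds, C5-C1 and C8-C6, and neither breaks a bond outright. C1-C6 goes from triple to double as drawn, and the carbon-nitrogen triple bond of the ylide becomes a double bond. The group sits directly on C6, an atom that gains a bond. Each product is a neutral five-membered ring holding one nitrogen. Its ring atoms run C6, C1, C5, N9, C8, and the group stays on C6.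

The geometries come from B3LYP-D3(BJ)/def2-SVP for both kinds of energy, the harmonic frequencies from the same level; the level B3LYP-D3(BJ)/def2-SVP and the gas phase hold for every barrier here; the two barriers have one kind of zero: the separated molecules; which barrier is the lower is said only for gaps over 1.0 kcal/mol; for the free energies every molecule counts as an ideal gas at 1 atm and 298.15 K; the free energy, unlike the electronic energy, counts that two separate molecules give up free motion to reach one saddle point. The 3-methoxyphenyl member's barrier stands at 6.1 kcal/mol and the dimethoxymethyl member's at 3.5 kcal/mol in electronic energy: the two lie 2.6 kcal/mol apart, and the dimethoxymethyl member has the lower barrier. The 3-methoxyphenyl member comes to a barrier of 18.0 kcal/mol in free energy, the dimethoxymethyl member to one of 15.9 kcal/mol, a gap of 2.1 kcal/mol with the dimethoxymethyl member as the lower. Between electronic energy and free energy the two barriers move by +11.9 kcal/mol (the 3-methoxyphenyl member) and +12.4 kcal/mol (the dimethoxymethyl member); with its sign, as the dimethoxymethyl member's barrier less the 3-methoxyphenyl member's, the gap reads -2.6 kcal/mol and then -2.1 kcal/mol: a move of 0.5 kcal/mol. Across 136 counted pairs of 153 reactions in this class, a barrier's move has a median size of 12.6 kcal/mol, a gap's move one of 0.5 kcal/mol, and eight of ten gaps move by no more than 1.1 kcal/mol; among the 99 pairs with a called gap in electronic energy the order is the same in free energy for 86, the other way round for 1 and too close to call for 12; this pair is among those counted. As for a further pair of this class, the gap in free energy is estimated as the gap in electronic energy, plus or minus 1.1 kcal/mol in eight cases of ten; against a gap's 0.5 kcal/mol, a barrier's own median move is 12.6 kcal/mol: twice as much or more; none of these numbers says how accurate the harmonic treatment is. This pair's own move of the gap, 0.5 kcal/mol, lies within the 1.1 kcal/mol of eight in ten; the dimethoxymethyl member has the lower barrier in electronic energy and in free energy alike: the order holds.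

How often such an estimate holds was counted on some computed cases of the class; for further cases it may hold less often.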